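How high is the barrier of `C[C@@H:9]1[CH:8]=[C:2](c2ccc(Cl)cc2)[CH2:4][S:1]1(=O)=O>>C/[CH:9]=[CH:8]/[C:2](c1ccc(Cl)cc1)=[CH2:4].O=[S:1]=O` at each level of theory, and how far apart do the levels put it?

Let us begin with the bonds, reading them off the labels. C9-S1 breaks and C4-S1 breaks, so S1 leaves the ring with its two oxygens. No atoms that were apart become bonded. C9-C8 rises to a double bond, C2-C4 rises to a double bond, and C8-C2 drops to a single bond. The reactant is a five-membered ring of S1, C4, C2, C8 and C9. C2 carries the chlorophenyl group, C9 carries the methyl group, and the double bond of the ring lies between C2 and C8. In the diene the chain runs C9, C8, C2, C4, with the chlorophenyl group on C2, and the sulfur dioxide is a separate molecule.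

The step drawn here, read from left to right, is a cheletropic loss of sulfur dioxide from a 3-sulfolene to a diene.

Now to your question, which needs some care about what a level does here. The saddle point and the minima on both sides were optimised at B3LYP-D3(BJ)/def2-SVP. Every other level is a single point on those geometries: the atoms stay where that optimisation left them, and only the energy is worked out anew. What does leaving the geometry's own level do to the barrier? How high is the barrier at each level? And what does each level give for the energy between the two sides?

One convention comes before any number: barriers are counted from the reactant at its lowest located minimum; unless something else is named they are given in electronic energy, in the gas phase, at B3LYP-D3(BJ)/def2-SVP.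

Take the shifts before the barriers themselves. One level differs from the geometry's own in its basis set alone. In electronic energy in the gas phase, the change from B3LYP-D3(BJ)/def2-SVP to B3LYP-D3(BJ)/6-31G(d)//B3LYP-D3(BJ)/def2-SVP raises the barrier, counted from the reactant at its lowest located minimum, by 2.1 kcal/mol. Two further levels carry one functional name between them and differ in basis set. In electronic energy in the gas phase, the change from B3LYP-D3(BJ)/def2-SVP to M06-2X/6-311+G(d,p)//B3LYP-D3(BJ)/def2-SVP raises the barrier, counted from the reactant at its lowest located minimum, by 7.8 kcal/mol. With the second of that pair, in electronic energy in the gas phase, the change from B3LYP-D3(BJ)/def2-SVP to M06-2X/def2-TZVP//B3LYP-D3(BJ)/def2-SVP raises the barrier, counted from the reactant at its lowest located minimum, by 11.3 kcal/mol. The remaining two levels each bring a functional of their own. In electronic energy in the gas phase, the change from B3LYP-D3(BJ)/def2-SVP to ωB97M-V/def2-TZVP//B3LYP-D3(BJ)/def2-SVP raises the barrier, counted from the reactant at its lowest located minimum, by 13.1 kcal/mol. For the other of these, in electronic energy in the gas phase, the change from B3LYP-D3(BJ)/def2-SVP to ωB97X-D/6-311+G(d,p)//B3LYP-D3(BJ)/def2-SVP raises the barrier, counted from the reactant at its lowest located minimum, by 8.1 kcal/mol.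

For this step, in the same order of levels and with the geometry's own level at the head, the barrier in electronic energy above the reactant at its lowest located minimum in the gas phase, always with the saddle point and the minima on both sides as optimised at B3LYP-D3(BJ)/def2-SVP, comes to 19.3 kcal/mol at B3LYP-D3(BJ)/def2-SVP, 21.4 kcal/mol at B3LYP-D3(BJ)/6-31G(d), 27.1 kcal/mol at M06-2X/6-311+G(d,p), 30.6 kcal/mol at M06-2X/def2-TZVP, 32.4 kcal/mol at ωB97M-V/def2-TZVP and 27.4 kcal/mol at ωB97X-D/6-311+G(d,p).

The last question concerns the two sides of the step, the ring on the left and the diene with sulfur dioxide on the right. The calculation arrives at a 10.1 kcal/mol reaction energy in electronic energy between the separate, relaxed molecules of the two sides at B3LYP-D3(BJ)/def2-SVP in the gas phase, and beside it stands a 13.0 kcal/mol reaction energy in electronic energy between the separate, relaxed molecules of the two sides at B3LYP-D3(BJ)/6-31G(d)//B3LYP-D3(BJ)/def2-SVP in the gas phase. The pair with the shared functional name gives a 14.7 kcal/mol reaction energy in electronic energy between the separate, relaxed molecules of the two sides at M06-2X/6-311+G(d,p)//B3LYP-D3(BJ)/def2-SVP in the gas phase and a 17.7 kcal/mol reaction energy in electronic energy between the separate, relaxed molecules of the two sides at M06-2X/def2-TZVP//B3LYP-D3(BJ)/def2-SVP in the gas phase. The remaining two levels give an 18.1 kcal/mol reaction energy in electronic energy between the separate, relaxed molecules of the two sides at ωB97M-V/def2-TZVP//B3LYP-D3(BJ)/def2-SVP in the gas phase and a 13.1 kcal/mol reaction energy in electronic energy between the separate, relaxed molecules of the two sides at ωB97X-D/6-311+G(d,p)//B3LYP-D3(BJ)/def2-SVP in the gas phase.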